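`CC[C:1]#[N+:7][CH2-:5].COC(=O)C[C:4](C)=[CH2:2]`

What happens to the barrier and the transition state when the group on C4 of the alkene is a propanoyl group in place of a (methoxycarbonyl)methyl group?

The alkene `[CH2:2]=[C:4](C)CC(=O)OC` carries a methyl group and a (methoxycarbonyl)methyl group on C4, and the alkene `[CH2:2]=[C:4](C)C(=O)CC` carries a methyl group and a propanoyl group there. In both, C2 is a bare methylene end. In the first the ester carbonyl stands one methylene away from C4, and in the second the ketone carbonyl stands directly on C4. Each alkene meets `[CH2-:5][N+:7]#[C:1]CC`, in which C1 bears an ethyl group and C5 carries the formal negative charge. The two reactions are drawn as `CC[C:1]#[N+:7][CH2-:5].COC(=O)C[C:4](C)=[CH2:2]>>CC[C:1]1=[N:7][CH2:5][CH2:2][C@@:4]1(C)CC(=O)OC` and `CC[C:1]#[N+:7][CH2-:5].CCC(=O)[C:4](C)=[CH2:2]>>CCC(=O)[C@@:4]1(C)[C:1](CC)=[N:7][CH2:5][CH2:2]1`. Two bonds form, C1-C4 and C5-C2. The product `CCC1=NCC[C@@]1(C)CC(=O)OC` holds a five-membered ring. The group that varies sits on an atom that gains a bond.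

The forecaster reasoned that the methylene would insulate the ester from the double bond. That alkene should behave like an ordinary unactivated one. The forecaster expected the propanoyl carbonyl to conjugate with the double bond and to lower its empty orbital strongly. The forecaster concluded that the propanoyl member would have the lower barrier by a clear gap.

What follows is electronic energy at ωB97M-V/def2-TZVP on geometries from B3LYP-D3(BJ)/def2-SVP in the gas phase, with each barrier counted from the separated molecules, wherever nothing else is named. On the direction of the effect, the blind forecast that the propanoyl member would have the lower barrier holds: the barrier in electronic energy above the separated molecules at ωB97M-V/def2-TZVP//B3LYP-D3(BJ)/def2-SVP in the gas phase for the propanoyl member, -0.3 kcal/mol, is lower than that for the (methoxycarbonyl)methyl member, 5.6 kcal/mol. The blind forecast of 5.0 kcal/mol for the gap by which the propanoyl member would lie below the other, both barriers taken in electronic energy above the separated molecules at ωB97M-V/def2-TZVP//B3LYP-D3(BJ)/def2-SVP in the gas phase, came out 0.9 kcal/mol too small, which counts as a hit. In the calculation, the barrier in electronic energy above the separated molecules at ωB97M-V/def2-TZVP//B3LYP-D3(BJ)/def2-SVP in the gas phase of the propanoyl member lies 5.9 kcal/mol below that of the (methoxycarbonyl)methyl member.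

Now to the two transition states. By bond order is meant the Wiberg bond order in the IAO basis, by charge the IAO charge, at B3LYP-D3(BJ)/def2-SVP. The varied group stands on C4. The bonds to ask about are C1-C4 and C5-C2. The transition state is early in both members, and the mean share of their change in bond order that the two forming bonds have made at the transition state of the (methoxycarbonyl)methyl member, 24%, and that at the transition state of the propanoyl member, 19%, are about the same. Taking the bonds one at a time, at the transition state of the (methoxycarbonyl)methyl member, C5-C2 and C1-C4 are about equally far along. For the evenness of the two bonds in both members, the synchronicity at the transition state of the propanoyl member, 0.71, is smaller than that at the transition state of the (methoxycarbonyl)methyl member, 0.97. Where the step ends, the reaction energy in electronic energy between the separate, relaxed molecules of the two sides at ωB97M-V/def2-TZVP//B3LYP-D3(BJ)/def2-SVP in the gas phase for the propanoyl member, -76.0 kcal/mol, is higher than that for the (methoxycarbonyl)methyl member, -77.5 kcal/mol.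

The charges on the reacting carbons remain. At C4, the atom that carries the varied group, the charge on C4 at the transition state of the (methoxycarbonyl)methyl member, 0.01 e, is more positive than that at the transition state of the propanoyl member, -0.04 e. At C1, its bonding partner, the charge on C1 at the transition state of the (methoxycarbonyl)methyl member, 0.06 e, is more negative than that at the transition state of the propanoyl member, 0.10 e. C5 carries -0.25 e on C5 at the transition state of the (methoxycarbonyl)methyl member and -0.27 e on C5 at the transition state of the propanoyl member. At C2, the charge on C2 at the transition state of the (methoxycarbonyl)methyl member, -0.34 e, is more negative than that at the transition state of the propanoyl member, -0.30 e.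

Does the charge on C2 at the transition state go along with the barrier in this pair?

In this pair the lower barrier in electronic energy above the separated molecules at ωB97M-V/def2-TZVP//B3LYP-D3(BJ)/def2-SVP in the gas phase goes with the less negative charge on C2 at the transition state.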